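The bonds to be made and broken are read from the reaction as drawn, `C[C:8](=O)[N:6](C)/[CH:5]=[N:3]/c1cccc([N+](=O)[O-])c1>>C[C:8](=O)[N:3](c1cccc([N+](=O)[O-])c1)/[CH:5]=[N:6]/C`: C8-N3 forms and C8-N6 breaks. As drawn, from left to right, this step is a 1,3-shift of an acyl group between the two nitrogens of an amidine. The core of the reactant is the three-atom chain N6, C5 and N3. N6 is a tertiary nitrogen: it bears a methyl group, the acetyl group through C8, and a single bond to C5. C5 bears one hydrogen and links the two nitrogens, with a single bond to N6 and a double bond to N3. Beyond that double bond, N3 bears a phenyl ring, and this ring carries a nitro group meta to N3. The nitro group is drawn with a positive formal charge on its nitrogen and a negative formal charge on one oxygen, and the molecule is neutral overall. C8 is a carbonyl carbon whose other two partners are a methyl group and an oxygen, and it keeps both on each side of the arrow. The methyl group stays on N6, the aryl ring stays on N3, and C5 keeps its hydrogen. In the same step, N6-C5 rises to a double bond and C5-N3 drops to a single bond. In the product, N3 bears the acetyl group, the aryl ring and C5, all through single bonds, while N6 bears its methyl group and the new double bond to C5. Reactant and product are isomers.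

Gas phase, electronic energies, barriers from the reactant at its lowest located minimum; the geometries come from B3LYP-D3(BJ)/def2-SVP. The barrier of this step: 39.4 kcal/mol at B3LYP/def2-SVP; 39.0 kcal/mol at B3LYP-D3(BJ)/def2-SVP; the move, -0.4 kcal/mol. That move has a median of +0.1 kcal/mol in its class (30 steps computed alike) and runs from -0.8 kcal/mol to +0.7 kcal/mol in eight of ten: this step lies inside that span. Between B3LYP/def2-SVP and B3LYP-D3(BJ)/def2-SVP the class's median move is small, +0.1 kcal/mol: on a next step of this class computed alike it is the allowance that counts: 0.9 kcal/mol around the barrier at B3LYP/def2-SVP with the median added, as in eight of ten or more of these steps. Held against this step: the sum, 39.5 kcal/mol, lies 0.5 kcal/mol from the barrier at B3LYP-D3(BJ)/def2-SVP, 39.0 kcal/mol: inside the allowance.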